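The ring in which the bonds change has six atoms, and the step that holds it is drawn as `FC(F)(F)[C:7](=[O:2])[O:9][CH2:5][CH2:1]CCl>>FC(F)(F)[C:7]([OH:2])=[O:9].ClC[CH:1]=[CH2:5]`. The step drawn here, read from left to right, is an ester pyrolysis (syn elimination of an acid from a carboxylic or carbonic ester). The left side is one molecule, `[O:2]=[C:7]([O:9][CH2:5][CH2:1]CCl)C(F)(F)F`, the trifluoroacetate ester of a chloropropanol. In its ester group, the carbonyl carbon C7 is double-bonded to O2 and single-bonded to O9, and O9 links C7 to the methylene carbon C5. C7 also bears the trifluoromethyl group. C5 is bonded to C1, a second methylene carbon, which holds H1 and bears the chloromethyl group. C5 carries two hydrogens and no other group. The right side is two molecules: trifluoroacetic acid, `[O:9]=[C:7]([OH:2])C(F)(F)F`, and allyl chloride, `[CH2:5]=[CH:1]CCl`. Two bonds break and one forms. The carbonyl oxygen O2 takes up H1, so the H1-O2 bond is new on the product side and the H1-C1 bond is gone. The C5-O9 bond breaks, which separates the acid from the carbon chain. C1-C5 rises to a double bond, the alkene of allyl chloride, with C5 as its methylene end and the chloromethyl group on C1. In the acid, C7-O2 drops to a single bond, and O2 is now the hydroxyl oxygen. O9-C7 rises to a double bond, and O9 is now the carbonyl oxygen. For both reaction energies the reactant side's energy is taken off the product side's: a difference between the separate, relaxed molecules of the two sides; the class is one in which one molecule becomes two; geometries, harmonic frequencies and energies are all computed at B3LYP-D3(BJ)/def2-SVP in the gas phase; 298.15 K, every species an ideal gas at 1 atm. This step's reaction energy: 22.4 kcal/mol in electronic energy, 7.2 kcal/mol in free energy; the correction is -15.2 kcal/mol. The entropy term alone comes to -12.4 kcal/mol: two molecules move and turn freely where one did, and what was vibration is now free motion; the rest of the correction, -2.8 kcal/mol, is zero-point energy and thermal enthalpy. Over all 8,144 computed steps in which one molecule becomes two, whatever their class, none larger than 24 non-hydrogen atoms, the median of the corrections is -15.1 kcal/mol and four in five fall between -17.1 kcal/mol and -13.3 kcal/mol; where no class is known, take 15.1 kcal/mol off the electronic reaction energy and keep a margin of 2.0 kcal/mol. That margin comes from the steps counted, most of which lose a small molecule, and does not hold for every class: many steps that split a molecule take off about 18 kcal/mol. Among 226 counted steps of this class the median correction is -14.9 kcal/mol; -15.9 kcal/mol to -14.0 kcal/mol holds four in five; this step lies inside that range. The finer rule puts the reaction energy in free energy of a further step of the class at its electronic reaction energy less 14.9 kcal/mol, margin 1.0 kcal/mol, as far as that range reaches from the median; neither margin says how accurate a reaction energy is at this level: each measures the spread of the correction. This step by the coarser rule: 7.3 kcal/mol, against 7.2 kcal/mol from the calculation, a gap of 0.1 kcal/mol, inside that rule's margin of 2.0 kcal/mol. With the class's median instead, 22.4 kcal/mol less 14.9 kcal/mol makes 7.5 kcal/mol, 0.3 kcal/mol away from the computed 7.2 kcal/mol, inside the class's margin of 1.0 kcal/mol; the nearer estimate is the coarser one.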